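Notes to self on this step: `CC/[CH:7]=[CH:2]/[CH:9]=[CH2:4].CC(=O)/[CH:3]=[CH:1]/Cl>>CC[C@H:7]1[CH:2]=[CH:9][CH2:4][C@@H:1](Cl)[C@@H:3]1C(C)=O`. Reading the groups off the drawing, C7 carries an ethyl group and C4 is a bare methylene end, with C2 and C9 bearing only hydrogen between them. On the other partner, C1 carries the chlorine and C3 carries the acetyl group.

As drawn, from left to right, this step is a Diels-Alder reaction.

Two bonds form, C4-C1 and C7-C3, and the product has a six-membered ring. C9-C2 rises to a double bond, while C4-C9, C2-C7 and C1-C3 drop to single bonds. The path here is exo, with acetyl as the reference group, and s-cis.

From the structures one would expect the conjugated methyl ketone to lower the frontier orbital energy of the dienophile and make it a good electron acceptor. The ethyl group on the diene should be weakly donating. The forecaster reasoned that this polarity match would hold the barrier down. The chlorine on C1 should not hinder much, though it might slightly disturb that match. For the overall step, the forecaster expected a large release of energy from trading three pi bonds for two sigma bonds and one pi bond. The chlorine and ketone on adjacent ring carbons should cost a little through mild eclipsing in the product.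

Now the energies: unless something else is named, an energy here is an electronic energy at ωB97M-V/def2-TZVP on geometries from B3LYP-D3(BJ)/def2-SVP in the gas phase and a barrier is counted from the separated molecules. The calculation arrives at a 17.4 kcal/mol barrier in electronic energy above the separated molecules at ωB97M-V/def2-TZVP//B3LYP-D3(BJ)/def2-SVP in the gas phase. The blind forecast of 21.0 kcal/mol for the barrier in electronic energy above the separated molecules at ωB97M-V/def2-TZVP//B3LYP-D3(BJ)/def2-SVP in the gas phase was 3.6 kcal/mol too high.

Next in the series is a 19.2 kcal/mol barrier in electronic energy with zero-point energy above the separated molecules at ωB97M-V/def2-TZVP//B3LYP-D3(BJ)/def2-SVP in the gas phase. The enthalpy of activation is the enthalpy of the saddle point minus that of the separated molecules: electronic energy plus zero-point energy, thermal energy and the pressure-volume term. For this saddle point it comes to an 18.5 kcal/mol barrier in enthalpy above the separated molecules at ωB97M-V/def2-TZVP//B3LYP-D3(BJ)/def2-SVP in the gas phase. Free energy brings a 31.9 kcal/mol barrier in free energy (harmonic, 1 atm) above the separated molecules at ωB97M-V/def2-TZVP//B3LYP-D3(BJ)/def2-SVP in the gas phase. Treating the low modes differently gives a 33.2 kcal/mol barrier in free energy (low modes after Grimme, 1 atm) above the separated molecules at ωB97M-V/def2-TZVP//B3LYP-D3(BJ)/def2-SVP in the gas phase. The standard state is the remaining setting, with a 30.0 kcal/mol barrier in free energy (harmonic, 1 M) above the separated molecules at ωB97M-V/def2-TZVP//B3LYP-D3(BJ)/def2-SVP in the gas phase and a 31.3 kcal/mol barrier in free energy (low modes after Grimme, 1 M) above the separated molecules at ωB97M-V/def2-TZVP//B3LYP-D3(BJ)/def2-SVP in the gas phase.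

The step leads to a reaction energy of -47.4 kcal/mol in electronic energy between the separate, relaxed molecules of the two sides at ωB97M-V/def2-TZVP//B3LYP-D3(BJ)/def2-SVP in the gas phase. The blind forecast of -37.0 kcal/mol for the reaction energy in electronic energy between the separate, relaxed molecules of the two sides at ωB97M-V/def2-TZVP//B3LYP-D3(BJ)/def2-SVP in the gas phase was 10.4 kcal/mol too high. The path delivers a reaction energy of -41.4 kcal/mol in electronic energy between the minima at the two ends of the path at ωB97M-V/def2-TZVP//B3LYP-D3(BJ)/def2-SVP in the gas phase. The geometry level shows a reaction energy of -38.3 kcal/mol in electronic energy between the minima at the two ends of the path at B3LYP-D3(BJ)/def2-SVP in the gas phase.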